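Start with what sits where in the cyclopentyl member, `C[N:2]1[CH:6]=[C:5](C2CCCC2)[C:7](=O)[C:8]1=[O:10]`. N2 carries a methyl group, C6 a single hydrogen, C5 the cyclopentyl group, and C7 and C8 each a carbonyl oxygen, the one on C8 being O10. The drawn molecule is a five-membered ring. The reaction as drawn is `C[N:2]1[CH:6]=[C:5](C2CCCC2)[C:7](=O)[C:8]1=[O:10]>>C/[N:2]=[CH:6]/[C:5](C1CCCC1)=[C:7]=O.[C-:8]#[O+:10]`. N2-C8 breaks and C8-C7 breaks, and C8 leaves with O10 as carbon monoxide. The ring opens to a chain: N2-C6 rises to a double bond, C5-C6 drops to a single bond, and C7-C5 rises to a double bond, while C8-O10 rises to a triple bond in the carbon monoxide.

All ten members share this change and differ only in the group on C5. C5 is joined to C7, one end of C8-C7, so the varied group stands right next to a breaking bond. Eight members attach through carbon, the ethoxy member through oxygen, the trimethylsilyl member through silicon. Among the eight, the benzyl, (trimethylsilyl)methyl, acetoxymethyl and (methoxycarbonyl)methyl members put a methylene on C5. The cyclopentyl and dimethoxymethyl members put a carbon with one hydrogen there, the tert-butyl member a carbon with three methyl groups, and the dimethylcarbamoyl member a carbonyl carbon.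

How high is the climb, and what goes along with it from member to member? The level is ωB97M-V/def2-TZVP//B3LYP-D3(BJ)/def2-SVP in the gas phase, the energies are given in electronic energy and a barrier is counted from the minimum at the reactant end of the path, unless something else is named. Take the cyclopentyl and benzyl pair: the barrier in electronic energy above the minimum at the reactant end of the path at ωB97M-V/def2-TZVP//B3LYP-D3(BJ)/def2-SVP in the gas phase for the cyclopentyl member, 45.2 kcal/mol, and that for the benzyl member, 45.1 kcal/mol, are about the same. For the next pair, the barrier in electronic energy above the minimum at the reactant end of the path at ωB97M-V/def2-TZVP//B3LYP-D3(BJ)/def2-SVP in the gas phase for the (trimethylsilyl)methyl member, 45.8 kcal/mol, and that for the tert-butyl member, 46.6 kcal/mol, are about the same. The acetoxymethyl and (methoxycarbonyl)methyl members both carry an ester group on a methylene, one through its oxygen and one through its carbon. In that pair, the barrier in electronic energy above the minimum at the reactant end of the path at ωB97M-V/def2-TZVP//B3LYP-D3(BJ)/def2-SVP in the gas phase for the acetoxymethyl member, 42.6 kcal/mol, is lower than that for the (methoxycarbonyl)methyl member, 45.3 kcal/mol. Then set oxygen on C5 beside a carbonyl carbon there: the barrier in electronic energy above the minimum at the reactant end of the path at ωB97M-V/def2-TZVP//B3LYP-D3(BJ)/def2-SVP in the gas phase for the ethoxy member, 45.5 kcal/mol, is higher than that for the dimethylcarbamoyl member, 40.6 kcal/mol. That leaves one pair: the barrier in electronic energy above the minimum at the reactant end of the path at ωB97M-V/def2-TZVP//B3LYP-D3(BJ)/def2-SVP in the gas phase for the trimethylsilyl member, 41.6 kcal/mol, is lower than that for the dimethoxymethyl member, 43.0 kcal/mol. All ten lie within a range of 6.0 kcal/mol between the lowest and the highest value of the barrier in electronic energy above the minimum at the reactant end of the path at ωB97M-V/def2-TZVP//B3LYP-D3(BJ)/def2-SVP in the gas phase in the series.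

How far have N2-C8 and C8-C7 come at the transition state? Here the bond orders are of Wiberg's kind, in the IAO basis, at B3LYP-D3(BJ)/def2-SVP. The transition state is late in all ten members. Take two members for the detail. N2-C8 has made 76% of its change in bond order at the transition state of the cyclopentyl member, and C8-C7 has made 68% of its change in bond order. For comparison, N2-C8 has made 71% of its change in bond order at the transition state of the trimethylsilyl member, and C8-C7 has made 66% of its change in bond order.

The optimised structures carry lengths of 2.11 Å for N2-C8 and 2.21 Å for C8-C7 at the transition state of the cyclopentyl member, lengths of 2.14 Å for N2-C8 and 2.28 Å for C8-C7 at the transition state of the tert-butyl member and lengths of 2.05 Å for N2-C8 and 2.19 Å for C8-C7 at the transition state of the trimethylsilyl member. Does the C8-C7 distance at the transition state go along with the barrier? Among the ten members, in nine of the seventeen pairs that differ in both, the lower barrier in electronic energy above the minimum at the reactant end of the path at ωB97M-V/def2-TZVP//B3LYP-D3(BJ)/def2-SVP in the gas phase goes with the longer C8-C7 distance at the transition state, in the other eight with the shorter: the two do not go one way together; in fourteen further pairs the barrier differs though that distance does not.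

Now the reaction energies. The calculation has a reaction energy for the cyclopentyl member of 29.3 kcal/mol in electronic energy between the minima at the two ends of the path at ωB97M-V/def2-TZVP//B3LYP-D3(BJ)/def2-SVP in the gas phase. Beside that stands a reaction energy for the ethoxy member of 32.5 kcal/mol in electronic energy between the minima at the two ends of the path at ωB97M-V/def2-TZVP//B3LYP-D3(BJ)/def2-SVP in the gas phase. Then comes a reaction energy for the dimethylcarbamoyl member of 26.5 kcal/mol in electronic energy between the minima at the two ends of the path at ωB97M-V/def2-TZVP//B3LYP-D3(BJ)/def2-SVP in the gas phase. Next comes a reaction energy for the trimethylsilyl member of 23.1 kcal/mol in electronic energy between the minima at the two ends of the path at ωB97M-V/def2-TZVP//B3LYP-D3(BJ)/def2-SVP in the gas phase. Does the reaction energy go along with the barrier here? Among the ten members, in twenty-two of the twenty-three pairs that differ in both, the lower barrier in electronic energy above the minimum at the reactant end of the path at ωB97M-V/def2-TZVP//B3LYP-D3(BJ)/def2-SVP in the gas phase goes with the lower reaction energy between the minima at the two ends of the path, in the other one with the higher; in eight further pairs the barrier differs though the reaction energy does not.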